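Two cyclic ketones stand side by side, `C[C:4]1=[C:5](c2ccncc2)[CH2:2][C:3](=[O:1])[CH2:6]1` and `C[C:4]1=[C:5](C)[CH2:2][C:3](=[O:1])[CH2:6]1`. Each has a five-membered ring with the carbonyl carbon C3 between the methylene carbons C2 and C6, and a double bond between C4 and C5. C4 bears a methyl group in both. C5 bears the group that varies: 4-pyridyl in one member, methyl in the other. The reaction, written for the 4-pyridyl member, is `C[C:4]1=[C:5](c2ccncc2)[CH2:2][C:3](=[O:1])[CH2:6]1>>C[C:4]([C:5](c1ccncc1)=[CH2:2])=[CH2:6].[C-:3]#[O+:1]`. C2-C3 and C6-C3 break, C3 leaves with O1 as carbon monoxide, C3-O1 rises to a triple bond, C2-C5 and C4-C6 rise to double bonds, and C5-C4 drops to a single bond. The changed group therefore stands on C5, a carbon that keeps all its neighbours, and C5 is next to C2, which loses its bond to C3.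

What should a group in that position do? The forecaster reasoned that the 4-pyridyl group would be conjugated with the alkene both before and after the reaction. It reasoned that only the delocalized system of the transition state could tell the two groups apart. The forecaster pictured partial radical or anionic character on C5 at that point. It reasoned that the 4-pyridyl ring would stabilize that state somewhat more than the starting alkene. A methyl group should offer only weak help. The forecaster expected the 4-pyridyl compound to lose carbon monoxide over a slightly lower barrier than the methyl compound. It reasoned that the difference would be real but small because the group sat on an internal diene carbon.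

Barriers are counted from the reactant at its lowest located minimum; unless something else is named they are given in electronic energy, in the gas phase, at ωB97M-V/def2-TZVP//B3LYP-D3(BJ)/def2-SVP. The blind forecast that the 4-pyridyl member would have the lower barrier holds: the barrier in electronic energy above the reactant at its lowest located minimum at ωB97M-V/def2-TZVP//B3LYP-D3(BJ)/def2-SVP in the gas phase for the 4-pyridyl member, 57.4 kcal/mol, is lower than that for the methyl member, 58.5 kcal/mol. On the size of the gap, the blind forecast of 1.5 kcal/mol for the gap by which the 4-pyridyl member would lie below the other, both barriers taken in electronic energy above the reactant at its lowest located minimum at ωB97M-V/def2-TZVP//B3LYP-D3(BJ)/def2-SVP in the gas phase, came out 0.4 kcal/mol too large, which counts as a hit. From one member to the other, the barrier in electronic energy above the reactant at its lowest located minimum at ωB97M-V/def2-TZVP//B3LYP-D3(BJ)/def2-SVP in the gas phase of the methyl member lies 1.1 kcal/mol above that of the 4-pyridyl member.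

What has to be known about the two transition states? For what comes next, by bond order is meant the Wiberg bond order in the IAO basis, by charge the IAO charge, at B3LYP-D3(BJ)/def2-SVP. C2 is the neighbour of the carbon bearing the group, so C2-C3 is the bond to ask about now. Does anything differ there, or on the reacting carbons? The two members are about the same in the C2-C3 distance, the charge on C2, the charge on C6 and the charge on C3, all at the transition state.

The other breaking bond is C6-C3, and C6 is attached to C4. C6-C3 at the transition state of the methyl member, 2.10 Å, is shorter than that bond at the transition state of the 4-pyridyl member, 2.16 Å. Within the 4-pyridyl member, C6-C3 at the transition state of the 4-pyridyl member, 2.16 Å, is longer than C2-C3, 2.08 Å. Does a difference in length mean a difference in progress? At the transition state of the 4-pyridyl member, C6-C3 and C2-C3 are about equally far along. Now the methyl member: C2-C3 at the transition state of the methyl member, 2.10 Å, and C6-C3, 2.10 Å, are about the same, and C2-C3 and C6-C3 are about equally far along at the transition state of the methyl member.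

Where on the path does the saddle point stand? The transition state is central in both members. And where does the step end? The reaction energy in electronic energy between the separate, relaxed molecules of the two sides at ωB97M-V/def2-TZVP//B3LYP-D3(BJ)/def2-SVP in the gas phase for the 4-pyridyl member, 26.6 kcal/mol, and that for the methyl member, 26.0 kcal/mol, are about the same.

One check remains: what do the two barriers look like by the method that gave the geometries? The barrier in electronic energy above the reactant at its lowest located minimum at B3LYP-D3(BJ)/def2-SVP in the gas phase for the 4-pyridyl member, 55.9 kcal/mol, and that for the methyl member, 56.3 kcal/mol, are about the same.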